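Here is the problem as it is set. We are given the rearrangement `C=[C:4]1[N:8]2[C:2](=O)OC[CH:5]12>>C=[C:4]=[N:8][CH:5]1CO[C:2]1=O`, one molecule on each side. Energies are given in electronic energy at B3LYP-D3/TZVP in the gas phase, unless something else is named, and a barrier is counted from the reactant as the data set optimised it on its own. The energies are the RGD1 data set's own, at B3LYP-D3/TZVP; the set assigned the saddle point to this reaction with a trained classifier and reports no path followed from it at a DFT level; bond orders and charges are ours, at B3LYP-D3(BJ)/def2-SVP on the data set's geometries. We are asked how high the barrier is and what kind of transition state this is: early, central or late.

Let us read the drawings. In the reactant, C4, C5 and N8 make a three-membered ring, and C4 carries an exocyclic methylene group. N8 is also bonded to the carbonyl carbon C2. C2 is bonded to the ring oxygen, the oxygen to a methylene group, and that methylene group to C5. A five-membered ring and the three-membered ring share the two atoms N8 and C5. In the product, C5 is bonded to C2, and a four-membered ring with one oxygen results. The nitrogen remains on C5 and now sits in a cumulated chain with C4 and the methylene carbon. Three bonds change as drawn: C5-C2 forms, C5-C4 breaks, N8-C2 breaks. N8-C4 rises to a double bond. The reacting atoms C2, C5, C4 and N8 form a ring of four atoms at the saddle point.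

What would one say without a computer? The forecaster reasoned that the carbonyl group shifts from nitrogen to carbon in a single event while the small ring opens. It expected a costly saddle point, because an amide-type bond and a ring carbon-carbon bond would have to stretch at once in a tight triangle of C5, N8 and C2. The forecaster thought that opening the small ring and making the cumulated chain would help, but that the four-membered ring of the product would leave little driving force. The new bond should be only partly made, and the forecaster argued that the breaking bond to nitrogen would be stretched beyond an amide length but remain the shorter of the two.

Now the energies. For the climb the calculation gives a 71.6 kcal/mol barrier in electronic energy at B3LYP-D3/TZVP in the gas phase (above the reactant as the data set optimised it on its own). On the barrier: the blind forecast of 42.0 kcal/mol for the barrier in electronic energy at B3LYP-D3/TZVP in the gas phase (above the reactant as the data set optimised it on its own) was 29.6 kcal/mol too low. Between the two sides the calculation gives a -2.2 kcal/mol reaction energy in electronic energy at B3LYP-D3/TZVP in the gas phase (between the molecules of the two sides, each as the data set optimised it on its own). For the way back we have a reverse barrier in electronic energy at B3LYP-D3/TZVP in the gas phase (above the product as the data set optimised it on its own) that comes to 73.9 kcal/mol.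

Next the geometry of the four-atom ring. The calculation places C5-C2 at 1.80 Å and C5-C4 at 1.52 Å and N8-C2 at 1.98 Å at the transition state. The guess that N8-C2 would remain shorter than C5-C2 did not hold. On the forming bond: the forecast of 2.10 Å for C5-C2 was 0.30 Å too long. On the breaking bond to nitrogen: the forecast of 1.85 Å for N8-C2 was 0.13 Å too short, which counts as a hit.

How far has each bond changed? A word on terms: by bond order is meant the Wiberg bond order in the IAO basis, by charge the IAO charge, at B3LYP-D3(BJ)/def2-SVP on the data set's geometries. On the two bonds to the carbonyl carbon: C5-C2 stands at 56% of its change in bond order at the transition state, and N8-C2 stands at 70% of its change in bond order. The ring carbon-carbon bond is another matter: C5-C4 stands at 18% of its change in bond order. Accordingly, at the transition state, C5-C2 is further along than C5-C4, and at the transition state, C5-C4 is less advanced than N8-C2. For the bond that becomes part of the cumulated chain the calculation gives a bond order of 1.37 for N8-C4 at the transition state. As a measure of how evenly the changes are spread, it gives a synchronicity of 0.68 at the transition state.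

That leaves the position of the saddle point. On the average: the three forming and breaking bonds have made 48% of their change in bond order on average at the transition state. The calculation's classification: this is a central transition state.

In short: a barrier of 71.6 kcal/mol in electronic energy at B3LYP-D3/TZVP in the gas phase (above the reactant as the data set optimised it on its own); a central transition state.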